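`C[Si](C)(C)/[CH:1]=[CH:5]/[CH2:7][B:2](Cl)Cl`

In the reactant a trimethylsilyl group sits on C1, one end of the C1-C5 double bond, and a dichloroboryl group sits on the methylene carbon C7, which is bonded to C5. The reaction as drawn is `C[Si](C)(C)/[CH:1]=[CH:5]/[CH2:7][B:2](Cl)Cl>>C[Si](C)(C)[C@H:1]([CH:5]=[CH2:7])[B:2](Cl)Cl`. As drawn, from left to right, this step is a 1,3-borotropic shift of an allylboron compound. The B2-C1 bond forms and the B2-C7 bond breaks; C1-C5 drops to a single bond and C5-C7 rises to a double bond. In the product, C1 carries both the silicon and the boron, and C5 and C7 make up a terminal vinyl group.

The forecaster pictured boron bridging C7 and C1 in a cyclic transition structure, its empty p orbital accepting electron density from the alkene. The forecaster reasoned that a strongly Lewis acidic boron should bridge well and that this would keep the barrier down. The forecaster thought that the product would draw stabilisation of the empty boron orbital from the adjacent carbon-silicon bond. It reasoned that replacing a disubstituted internal alkene by a terminal vinyl group would cost stability. The forecaster judged that these effects would roughly cancel and that the terminal alkene would tip the balance uphill.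

Barriers are counted from the reactant at its lowest located minimum; unless something else is named they are given in electronic energy, in the gas phase, at ωB97M-V/def2-TZVP//B3LYP-D3(BJ)/def2-SVP. For the saddle point, the calculation gives a barrier in electronic energy above the reactant at its lowest located minimum at ωB97M-V/def2-TZVP//B3LYP-D3(BJ)/def2-SVP in the gas phase that comes to 19.0 kcal/mol. The blind forecast of 15.0 kcal/mol for the barrier in electronic energy above the reactant at its lowest located minimum at ωB97M-V/def2-TZVP//B3LYP-D3(BJ)/def2-SVP in the gas phase came out 4.0 kcal/mol too low. With the zero-point term included, the step has a barrier in electronic energy with zero-point energy above the reactant at its lowest located minimum at ωB97M-V/def2-TZVP//B3LYP-D3(BJ)/def2-SVP in the gas phase that comes to 18.8 kcal/mol. Enthalpy brings a barrier in enthalpy above the reactant at its lowest located minimum at ωB97M-V/def2-TZVP//B3LYP-D3(BJ)/def2-SVP in the gas phase that comes to 18.1 kcal/mol. The free energy of activation is the difference in Gibbs free energy between the transition state and the reactant, the quantity that enters the rate of a step. Taken to that kind of energy, the step has a barrier in free energy (harmonic, 1 atm) above the reactant at its lowest located minimum at ωB97M-V/def2-TZVP//B3LYP-D3(BJ)/def2-SVP in the gas phase that comes to 21.6 kcal/mol. A separate treatment of the low modes gives a barrier in free energy (low modes after Grimme, 1 atm) above the reactant at its lowest located minimum at ωB97M-V/def2-TZVP//B3LYP-D3(BJ)/def2-SVP in the gas phase that comes to 20.2 kcal/mol. The standard state comes next, with a barrier in free energy (harmonic, 1 M) above the reactant at its lowest located minimum at ωB97M-V/def2-TZVP//B3LYP-D3(BJ)/def2-SVP in the gas phase that comes to 21.6 kcal/mol and a barrier in free energy (low modes after Grimme, 1 M) above the reactant at its lowest located minimum at ωB97M-V/def2-TZVP//B3LYP-D3(BJ)/def2-SVP in the gas phase that comes to 20.2 kcal/mol.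

The path ends with a -5.6 kcal/mol reaction energy in electronic energy between the minima at the two ends of the path at B3LYP-D3(BJ)/def2-SVP in the gas phase. The step has a -4.9 kcal/mol reaction energy in electronic energy between the minima at the two ends of the path at ωB97M-V/def2-TZVP//B3LYP-D3(BJ)/def2-SVP in the gas phase. The reaction shows a -4.9 kcal/mol reaction energy in electronic energy between the separate, relaxed molecules of the two sides at ωB97M-V/def2-TZVP//B3LYP-D3(BJ)/def2-SVP in the gas phase. The blind forecast of 2.0 kcal/mol for the reaction energy in electronic energy between the separate, relaxed molecules of the two sides at ωB97M-V/def2-TZVP//B3LYP-D3(BJ)/def2-SVP in the gas phase came out 6.9 kcal/mol too high.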